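The ring: at the saddle point of `COC(OC)[C:9]#[C:6][CH2:8][O:1][S:2]C(C)C>>COC(OC)[C:9](=[C:6]=[CH2:8])[S@@:2](C(C)C)=[O:1]` the reacting atoms C9, C6, C8, O1 and S2 form a ring of five atoms. Reading the left side: C8 is a methylene carbon bonded to O1, O1 is bonded to S2, and S2 carries the isopropyl group. C8 is also bonded to C6, C6 is triple-bonded to C9, and C9 bears the dimethoxymethyl group. Reading the right side: S2 is bonded to C9, to O1 and to the isopropyl group, and C8 is a terminal methylene of the allene. So C9-S2 forms and C8-O1 breaks. In the drawing, C6-C8 rises to a double bond, O1-S2 rises to a double bond, and C9-C6 goes from triple to double.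

As drawn, from left to right, this step is a [2,3]-sigmatropic rearrangement of a propargylic sulfenate to an allenyl sulfoxide.

The saddle point and the minima on both sides were optimised at B3LYP-D3(BJ)/def2-SVP, and every other level in these notes is a single point on those geometries. Open questions: how high is the saddle point above the reactant, what is the energy between the two ends of the step, and how far do those two numbers differ from level to level?

Unless something else is named, an energy here is an electronic energy at B3LYP-D3(BJ)/def2-SVP in the gas phase and a barrier is counted from the reactant at its lowest located minimum. For the climb to the saddle point, the calculation has a barrier that comes to 19.0 kcal/mol above the reactant at its lowest located minimum, in electronic energy at B3LYP-D3(BJ)/def2-SVP in the gas phase. Beside it stands a reaction energy that comes to 3.2 kcal/mol between the reactant and the product, each at its lowest located minimum, in electronic energy at B3LYP-D3(BJ)/def2-SVP in the gas phase.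

Now the other levels, starting with the two whose functional carries the same name stem as the geometry's own. First stop: B3LYP/def2-SVP, with the basis set of the geometry's level. The saddle point there carries a barrier that comes to 22.6 kcal/mol above the reactant at its lowest located minimum, in electronic energy at B3LYP/def2-SVP//B3LYP-D3(BJ)/def2-SVP in the gas phase. The two ends of the step carry a reaction energy that comes to 5.1 kcal/mol between the reactant and the product, each at its lowest located minimum, in electronic energy at B3LYP/def2-SVP//B3LYP-D3(BJ)/def2-SVP in the gas phase. As a shift, from B3LYP-D3(BJ)/def2-SVP to B3LYP/def2-SVP//B3LYP-D3(BJ)/def2-SVP the barrier, counted from the reactant at its lowest located minimum, rises by 3.6 kcal/mol; both barriers are in electronic energy in the gas phase.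

Second stop: the functional of the geometry's level stays and the basis set changes, giving B3LYP-D3(BJ)/6-31G(d). Here the step has a barrier that comes to 17.8 kcal/mol above the reactant at its lowest located minimum, in electronic energy at B3LYP-D3(BJ)/6-31G(d)//B3LYP-D3(BJ)/def2-SVP in the gas phase. Its two ends have a reaction energy that comes to 1.5 kcal/mol between the reactant and the product, each at its lowest located minimum, in electronic energy at B3LYP-D3(BJ)/6-31G(d)//B3LYP-D3(BJ)/def2-SVP in the gas phase. Against the starting level, from B3LYP-D3(BJ)/def2-SVP to B3LYP-D3(BJ)/6-31G(d)//B3LYP-D3(BJ)/def2-SVP the barrier, counted from the reactant at its lowest located minimum, falls by 1.2 kcal/mol; both barriers are in electronic energy in the gas phase.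

The remaining three levels share one basis set, a different one from the geometry's, and each has a functional of its own.

Take M06-2X/def2-TZVP next, which yields a barrier that comes to 20.2 kcal/mol above the reactant at its lowest located minimum, in electronic energy at M06-2X/def2-TZVP//B3LYP-D3(BJ)/def2-SVP in the gas phase. For the two ends there is a reaction energy that comes to -1.1 kcal/mol between the reactant and the product, each at its lowest located minimum, in electronic energy at M06-2X/def2-TZVP//B3LYP-D3(BJ)/def2-SVP in the gas phase. Written as a shift, from B3LYP-D3(BJ)/def2-SVP to M06-2X/def2-TZVP//B3LYP-D3(BJ)/def2-SVP the barrier, counted from the reactant at its lowest located minimum, rises by 1.2 kcal/mol; both barriers are in electronic energy in the gas phase.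

Then PBE0-D3(BJ)/def2-TZVP, with a barrier that comes to 12.7 kcal/mol above the reactant at its lowest located minimum, in electronic energy at PBE0-D3(BJ)/def2-TZVP//B3LYP-D3(BJ)/def2-SVP in the gas phase. The ends of the step come with a reaction energy that comes to -8.7 kcal/mol between the reactant and the product, each at its lowest located minimum, in electronic energy at PBE0-D3(BJ)/def2-TZVP//B3LYP-D3(BJ)/def2-SVP in the gas phase. Once more as a shift, from B3LYP-D3(BJ)/def2-SVP to PBE0-D3(BJ)/def2-TZVP//B3LYP-D3(BJ)/def2-SVP the barrier, counted from the reactant at its lowest located minimum, falls by 6.3 kcal/mol; both barriers are in electronic energy in the gas phase.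

Last stop, ωB97M-V/def2-TZVP, with a barrier that comes to 17.4 kcal/mol above the reactant at its lowest located minimum, in electronic energy at ωB97M-V/def2-TZVP//B3LYP-D3(BJ)/def2-SVP in the gas phase. Reactant and product here stand at a reaction energy that comes to -4.3 kcal/mol between the reactant and the product, each at its lowest located minimum, in electronic energy at ωB97M-V/def2-TZVP//B3LYP-D3(BJ)/def2-SVP in the gas phase. And the shift for this stop: from B3LYP-D3(BJ)/def2-SVP to ωB97M-V/def2-TZVP//B3LYP-D3(BJ)/def2-SVP the barrier, counted from the reactant at its lowest located minimum, falls by 1.6 kcal/mol; both barriers are in electronic energy in the gas phase.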